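How high is the barrier of this step, and what does its transition state look like?

Let us start with what the forecaster could see, and what it could not. It had the structures, the bonds that change, the level and the medium. It had no number of the calculation. The reaction in front of it was this one: `O=[N+]([O-])c1ccc([N:5]=[N+:6]=[N-:7])cc1.C[C:3]#[CH:4]>>C[c:3]1[n:5](-c2ccc([N+](=O)[O-])cc2)[n:6][n:7][cH:4]1`.

The step drawn here, read from left to right, is a 1,3-dipolar cycloaddition of an azide to an alkyne.

Partner A is `[N-:7]=[N+:6]=[N:5]c1ccc([N+](=O)[O-])cc1`, which bears N5, N6 and N7, and partner B is `[CH:4]#[C:3]C`, which bears C3 and C4.

Take a moment to read the drawing. N5 is the nitrogen on the aryl ring, N6 is the middle nitrogen and N7 is the terminal one. C3 carries the methyl group and C4 carries a hydrogen. Two bonds form, N5-C3 and N7-C4, and the product is a ring of five atoms.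

Now follow the forecaster's reasoning. The forecaster reasoned that the para-nitrophenyl group would draw electron density from the azide. It expected the methyl group to give a little to the alkyne. The forecaster thought that bending the azide and the alkyne toward the ring would be the costly part. The forecaster assumed that the methyl group beside the aryl ring would add to that cost. The forecaster judged the height of the barrier from these costs and named a figure for it.

For the lengths, the forecaster mistook N7 for the more nucleophilic end, which in an azide is the substituted nitrogen, N5, and took C4 to be the more electrophilic carbon. It expected N7-C4 to be the shorter forming bond at the transition state and N5-C3 the longer one. The forecaster pictured both forming bonds as still long and the carbons as only partly pyramidal, a mistaken term for these alkyne carbons, which bend from linear toward trigonal planar. It concluded that the transition state would sit midway between reactant and product.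

So let us go through the calculation, one question at a time, and begin with the geometry. The optimised saddle point has an N7-C4 distance of 2.04 Å at the transition state. The forecast of 2.15 Å for N7-C4 came out 0.11 Å too long, which counts as a hit. At the other end of the azide, the calculation has an N5-C3 distance of 2.33 Å. The forecast of 2.30 Å for N5-C3 came out 0.03 Å too short, which counts as a hit. The path ends with an N7-C4 distance of 1.36 Å at the product end of the path and an N5-C3 distance of 1.37 Å.

Two terms are needed for the next question: by bond order is meant the Wiberg bond order in the IAO basis, by charge the IAO charge, at B3LYP-D3(BJ)/def2-SVP. With those in hand, look at the bonds inside the two partners. The saddle point has N5-N6 with a bond order of 1.40 at the transition state, N6-N7 with a bond order of 2.09 and C3-C4 with a bond order of 2.50. Then come the new bonds. The bond order of N7-C4 at the transition state, 0.36, is larger than that of N5-C3, 0.22. N7-C4 stands at 27% of its change in bond order at the transition state, and N5-C3 stands at 18% of its change in bond order. The two forming bonds have made 23% of their change in bond order on average. Along the path the bonds change in one stage. The blind forecast that the transition state would be central does not hold: the transition state is early.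

That leaves the energies, which is the part you asked about first. Throughout this part, here the level is ωB97M-V/def2-TZVP//B3LYP-D3(BJ)/def2-SVP in the gas phase, energies are told in electronic energy and a barrier is measured from the complex of the two partners, save where something else is named. Begin with the two ends of the path, which are separated by a reaction energy that comes to -64.3 kcal/mol between the minima at the two ends of the path, in electronic energy at ωB97M-V/def2-TZVP//B3LYP-D3(BJ)/def2-SVP in the gas phase.

Next, the height of the saddle point can be split into the cost of bending each partner and the interaction between them. The 19.7 kcal/mol of electronic energy to distort partner A, the 8.3 kcal/mol of electronic energy to distort partner B and the electronic interaction energy of -14.5 kcal/mol between them add up to the barrier of 13.5 kcal/mol in electronic energy above the separated molecules at B3LYP-D3(BJ)/def2-SVP in the gas phase.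

Now return to the complex as the starting point, and the calculation arrives at a barrier that comes to 24.8 kcal/mol above the complex of the two partners, in electronic energy at ωB97M-V/def2-TZVP//B3LYP-D3(BJ)/def2-SVP in the gas phase. The blind forecast of 22.0 kcal/mol for the barrier in electronic energy above the complex of the two partners at ωB97M-V/def2-TZVP//B3LYP-D3(BJ)/def2-SVP in the gas phase came out 2.8 kcal/mol too low.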